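Look first at what sits on the reacting atoms. One partner is `Br[C:5]#[N+:3][O-:2]`, a nitrile oxide: C5 carries the bromine, N3 stands in the middle, and O2 is the far end of the chain. The other partner is `C[C:1](C)=[CH:8]c1cccc(F)c1`, an alkene with a very lopsided double bond. C1 carries two methyl groups and nothing else. C8 carries one hydrogen and a phenyl ring with a fluorine in the meta position.

The two ends of the nitrile oxide, C5 and O2, must each join one alkene carbon, and there are two ways to pair them. On the path named methyl-bearing carbon at carbon, C5-C1 forms and O2-C8 forms, as drawn in `Br[C:5]#[N+:3][O-:2].C[C:1](C)=[CH:8]c1cccc(F)c1>>C[C:1]1(C)[C:5](Br)=[N:3][O:2][C@H:8]1c1cccc(F)c1`. That gives `C[C:1]1(C)[C:5](Br)=[N:3][O:2][C@H:8]1c1cccc(F)c1`, where the carbon with the two methyls is bonded to the bromine-bearing carbon and the aryl-bearing carbon is bonded to oxygen. On the path named methyl-bearing carbon at oxygen, C5-C8 forms and O2-C1 forms, as drawn in `Br[C:5]#[N+:3][O-:2].C[C:1](C)=[CH:8]c1cccc(F)c1>>C[C:1]1(C)[O:2][N:3]=[C:5](Br)[C@@H:8]1c1cccc(F)c1`. That gives `C[C:1]1(C)[O:2][N:3]=[C:5](Br)[C@@H:8]1c1cccc(F)c1`, where the two methyls end up on the carbon bonded to oxygen and the aryl-bearing carbon is bonded to the bromine-bearing carbon. Two bonds form on each path, and on each C1-C8 drops to a single bond and N3-C5 drops from a triple to a double bond.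

From the drawing alone, the forecaster reasoned that the new bond at C5 would be the one most sensitive to what sits on the alkene carbon, and that the bond at O2 would be the more tolerant one. It reasoned that O2 should therefore go to the carbon with the two methyls. The forecaster argued that the aryl ring would stabilise the partial positive charge at the carbon that C5 attacks, but this is mistaken, since attack by the electrophilic C5 builds that charge on the other alkene carbon. From that mistaken premise, the forecaster judged that joining C5 to the dimethyl carbon would lose that help. The forecaster expected that the methyl-bearing carbon at oxygen path would have the lower barrier. The forecaster guessed a size for the gap as well.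

Unless the sentence names something else, read every energy as electronic energy at ωB97M-V/def2-TZVP on geometries from B3LYP-D3(BJ)/def2-SVP in the gas phase and every barrier as measured from the separated molecules. The blind forecast that the methyl-bearing carbon at oxygen path would have the lower barrier holds: the barrier in electronic energy above the separated molecules at ωB97M-V/def2-TZVP//B3LYP-D3(BJ)/def2-SVP in the gas phase on the methyl-bearing carbon at carbon path, 12.8 kcal/mol, is higher than that on the methyl-bearing carbon at oxygen path, 9.4 kcal/mol. Now the size of the gap. The blind forecast of 3.5 kcal/mol for the gap by which the methyl-bearing carbon at oxygen path would lie below the other, both barriers taken in electronic energy above the separated molecules at ωB97M-V/def2-TZVP//B3LYP-D3(BJ)/def2-SVP in the gas phase, came out 0.1 kcal/mol too large, which counts as a hit.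

Here is how the two routes compare in the calculation. The methyl-bearing carbon at oxygen path is favoured over the methyl-bearing carbon at carbon path, of the paths computed, and the barrier in electronic energy above the separated molecules at ωB97M-V/def2-TZVP//B3LYP-D3(BJ)/def2-SVP in the gas phase of the methyl-bearing carbon at oxygen path lies 3.4 kcal/mol below that of the methyl-bearing carbon at carbon path.

Next come the transition states themselves, where the reacting atoms form a ring of five atoms on both paths. By bond order is meant the Wiberg bond order in the IAO basis, at B3LYP-D3(BJ)/def2-SVP. Start with the methyl-bearing carbon at carbon path and its two new bonds. C5-C1 stands at 27% of its change in bond order at the transition state of the methyl-bearing carbon at carbon path, and O2-C8 stands at 19% of its change in bond order. Turn then to the methyl-bearing carbon at oxygen path, whose new bonds are C5-C8 and O2-C1. C5-C8 stands at 25% of its change in bond order at the transition state of the methyl-bearing carbon at oxygen path, and O2-C1 stands at 19% of its change in bond order.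

Reading the two saddle points across, the two paths are about the same in the mean share of their change in bond order that the two forming bonds have made and the synchronicity, all at the transition state. As for where each one stands along its own path, the transition state is early in both paths.

Now the products, the two ring compounds drawn at the start. The reaction energy in electronic energy between the separate, relaxed molecules of the two sides at ωB97M-V/def2-TZVP//B3LYP-D3(BJ)/def2-SVP in the gas phase on the methyl-bearing carbon at oxygen path, -60.4 kcal/mol, is lower than that on the methyl-bearing carbon at carbon path, -58.1 kcal/mol.

One further pair of barrier values remains, taken from the calculations that supplied the geometries. The barrier in electronic energy above the separated molecules at B3LYP-D3(BJ)/def2-SVP in the gas phase on the methyl-bearing carbon at oxygen path, 4.5 kcal/mol, is lower than that on the methyl-bearing carbon at carbon path, 6.8 kcal/mol.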